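A: Start at the reactant end, with every bond still as drawn. The reactant is `[H]/[O+:7]=[C-:9]/[CH:2](N)[C:5](=O)O`. C2 carries the amino group, one hydrogen, the carboxyl carbon C5 and the carbon C9. C9 is drawn with a negative formal charge, and its neighbour O7, which bears a hydrogen, is drawn with a positive one.

B: And the other end of the path?

A: The product is `N/[CH:2]=[C:9](\[OH:7])[C:5](=O)O`. There the carboxyl group sits on C9, and C2 keeps its amino group and its hydrogen. So C5-C9 forms and C5-C2 breaks. In the drawing C9-C2 rises to a double bond, and C9-O7 drops to a single bond.

B: The carboxyl group moves from one carbon to its neighbour, then. Which atoms make up the reacting ring?

A: C2, C5 and C9, a ring of three atoms.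

B: Then here are my questions. Where on the path does the transition state lie? How high is it? And do the two bonds to C5 change one after the other or jointly?

A: Two conventions need stating ahead of the numbers. Throughout, energies are given in electronic energy at B3LYP-D3(BJ)/def2-SVP in the gas phase, unless something else is named, and a barrier is counted from the minimum at the reactant end of the path. Also, the bond orders are of Wiberg's kind, in the IAO basis.

B: Good. Take me to the top of the profile and look at C5 between its two partners.

A: According to the calculation, 24% into the stretch of the path in which the bonds change, the electronic energy at B3LYP-D3(BJ)/def2-SVP in the gas phase stands at 9.0 kcal/mol above the minimum at the reactant end of the path; C5-C9 is 1.91 Å long (bond order 0.40), C5-C2 is 1.73 Å long (0.58).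

B: Is that point the transition state?

A: Yes, the transition state comes at 24% of the stretch of the path in which the bonds change.

B: Give me the height as a barrier, please, and at the second level beside it.

A: The calculation gives a barrier of 9.0 kcal/mol in electronic energy above the minimum at the reactant end of the path at B3LYP-D3(BJ)/def2-SVP in the gas phase. The single-point refinement gives a barrier of 11.5 kcal/mol in electronic energy above the minimum at the reactant end of the path at ωB97M-V/def2-TZVP//B3LYP-D3(BJ)/def2-SVP in the gas phase.

B: Now go past the top. What I want to see next is the same pair of distances from C5, and where the energy stands once the carboxyl group is on the product side.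

A: The calculation has a point for that: 75% into the stretch of the path in which the bonds change, the electronic energy at B3LYP-D3(BJ)/def2-SVP in the gas phase stands at -21.3 kcal/mol above the minimum at the reactant end of the path; C5-C9 is 1.49 Å long (bond order 1.00), C5-C2 is 2.12 Å long (0.10).

B: That leaves the question of sequence. Is there a stretch in which C5 is held by only one of the two carbons, or none?

A: As for the sequence, along the path C5-C9 and C5-C2 change together.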